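`[C@H]12[C@]3([C@H](C)CC[C@@]1([C@@H](C)[C@H](O)[C@@](C[C@H]3OC(=O)C[S:8][C@@H:9]1[CH2:4][CH2:1][C@@H:6]([CH2:5][C@H:7]1[NH2:3])[C:2](=O)OCC)(C=C)C)CCC2=O)C`

The ring C9-C4-C1-C6-C5-C7 carries the motion in this molecule: `[C@H]12[C@]3([C@H](C)CC[C@@]1([C@@H](C)[C@H](O)[C@@](C[C@H]3OC(=O)C[S:8][C@@H:9]1[CH2:4][CH2:1][C@@H:6]([CH2:5][C@H:7]1[NH2:3])[C:2](=O)OCC)(C=C)C)CCC2=O)C`. The motion is a cyclohexane ring passing out of its chair. Sulfur S8 joins C9 to a thioacetate link, the ester carbon C2 hangs on C6, and the amine N3 sits on C7. The thioacetate link runs to a polycyclic ester bearing a vinyl group and a ketone, and every bond stays intact along the path. S8 on C9 is equatorial, C2 on C6 is axial and N3 on C7 is equatorial in the starting chair. The path starts from this chair, which need not be the lower one.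

The forecaster read the starting chair as already somewhat strained, with the ester carbon C2 pressing against the axial hydrogens on C4 and C7. The forecaster judged the gauche pair of S8 and N3 comfortable, perhaps helped by a weak contact from an amine hydrogen to sulfur. Starting from the unsubstituted ring, the forecaster reasoned that leaving the chair released part of the axial strain at C6, as the ester swung toward a pseudo-equatorial position, and that this trimmed both the barrier and the end point a little. Against this, flattening near C9 and C7 pushed S8 and N3 toward eclipsing, so the forecaster placed the flattened segment around C4, C1 or C5 and kept the barrier just under the parent value. For the twist-boat, the forecaster allowed a mild and uncertain hydrogen-bond gain between amine and ester across the ring. The distant terpene-like tail, joined through the flexible thioacetate link, was given little say.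

Both geometries and energies rest on the neural network potential OrbMol v2. The ring begins as a chair and finishes as a twist-boat. The ring's puckering amplitude goes from 0.57 Å in the chair to 0.57 Å at the top of the barrier and to 0.79 Å in the twist-boat. Values are gas-phase electronic energy, counted from the starting form, unless noted. The ring crosses an 11.3 kcal/mol barrier in electronic energy. One initial conformer lies behind the barrier. On the barrier in electronic energy the forecaster offered 10.0 kcal/mol, which is 1.3 kcal/mol too low. The step ends 4.8 kcal/mol above its start in electronic energy. For the end minus the start in electronic energy the guess came to 4.5 kcal/mol, 0.3 kcal/mol too low. Thermal corrections give 11.6 kcal/mol as the free energy of activation at 298 K (low modes treated after Grimme). The free energy of the step at 298 K comes to 4.8 kcal/mol. The potential was built to copy ωB97M-V with def2-TZVPD. The twist-boat sits behind a barrier of 6.5 kcal/mol in electronic energy for the way back. The other chair lies beyond this step and was not computed.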